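`C[c:8]1[n:3][n:9][n:6](-c2ccc(C3CCC3)cc2)[n:2]1`

C8-N3 and N6-N9 have to break, and no bond forms between atoms that start apart: C8-N2 and N9-N3 are ring bonds in the reactant and stand as triple bonds in the products as drawn. The whole change is written `C[c:8]1[n:3][n:9][n:6](-c2ccc(C3CCC3)cc2)[n:2]1>>C[C:8]#[N+:2][N-:6]c1ccc(C2CCC2)cc1.[N:3]#[N:9]`. One molecule gives two. The reactant, `Cc1nnn(-c2ccc(C3CCC3)cc2)n1`, is a tetrazole: a five-membered ring of one carbon atom and four nitrogen atoms. With the labels of `C[c:8]1[n:3][n:9][n:6](-c2ccc(C3CCC3)cc2)[n:2]1`, the ring runs C8, N3, N9, N6, N2 and closes back on C8. Two of these ring atoms bear substituents. C8 carries a methyl group. N6 carries a phenyl ring, and that phenyl ring bears a cyclobutyl group at the position para to N6. N3, N9 and N2 carry no substituent. N2 is bonded to both substituted ring atoms, C8 and N6, while the pair N3 and N9 forms the opposite side of the ring. Cutting the two ring bonds takes this pair out as a unit, and it leaves as dinitrogen, `[N:3]#[N:9]`. The remaining atoms C8, N2 and N6 make up an open chain, `C[C:8]#[N+:2][N-:6]c1ccc(C2CCC2)cc1`, a nitrile imine. The reactant is drawn with no formal charge; in the nitrile imine, N2 bears a positive formal charge and N6 a negative one, and the molecule is neutral overall. C8 keeps its methyl group and is the carbon end of the chain. N6 keeps its aryl group and is the nitrogen end. N2, with no substituent, is the middle atom. The cyclobutyl group and the phenyl ring that bears it are drawn unchanged in the product, with the cyclobutyl group still para to N6. A card of this reaction's class is counted over 39 reactions that we have computed ourselves, each with a path that joins its two ends; each is, as drawn, a loss of dinitrogen from a 2,5-disubstituted tetrazole to a nitrile imine; all of them have an acceptor group, an alkyl group or a substituted alkyl group as their varied group; this reaction, of which the same holds, is not among them. A barrier counts from the minimum at the reactant end of the path; all energies are electronic, at ωB97M-V/def2-TZVP//B3LYP-D3(BJ)/def2-SVP in the gas phase. The card's barriers have a median of 51.5 kcal/mol, which is the card's estimate for this reaction; eight of ten lie between 45.7 kcal/mol and 52.9 kcal/mol. Tried on its own members, each left out in turn, the median of the others misses the calculated barrier by 2.3 kcal/mol on the mean; 79% of these estimates lie within two kcal/mol. This reaction's calculated barrier is 47.4 kcal/mol. This barrier lies inside the span in which eight of ten of the card's barriers lie. The estimate came out 4.1 kcal/mol too high, a miss larger than the card's mean error of 2.3 kcal/mol. At the saddle point, C8-N3: between 1.78 Å and 1.83 Å in eight of ten of the card's reactions, 1.81 Å in their median, which is the estimate, 1.78 Å in the calculation, 0.03 Å apart; N6-N9: between 2.13 Å and 2.26 Å in eight of ten of the card's reactions, 2.16 Å in their median, which is the estimate, 2.19 Å in the calculation, 0.03 Å apart. Judged by how far the bond changes have come, the transition state is late.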